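Of the two ring bonds that must break in this step, which gives way first, and what does the passage cost? The step as drawn is `C[Si](C)(C)C[C@H:9]1[CH:5]=[CH:4][CH2:3][C:2](=O)[O:7]1>>C[Si](C)(C)C/[CH:9]=[CH:5]/[CH:4]=[CH2:3].O=[C:2]=[O:7]`. As drawn, from left to right, this step is a retro-hetero-Diels-Alder loss of carbon dioxide from a 3,6-dihydro-2-pyranone to a diene.

The reactant has a six-membered ring with one oxygen in it. C2 carries the carbonyl oxygen, C9 carries the trimethylsilylmethyl group, and C3 is a methylene carbon between C2 and the ring double bond C4-C5. Two bonds break, C3-C2 and C9-O7, so the ring opens and C2 leaves with both its oxygens as carbon dioxide. C5-C9 and C3-C4 each rise to a double bond, C4-C5 drops to a single bond, and O7-C2 rises to a double bond.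

Does C3-C2 or C9-O7 stretch the more on the way to the saddle point, and does O7 take on charge as it parts from C9? The reactant has a C3-C2 distance of 1.52 Å at the reactant end of the path and a C9-O7 distance of 1.44 Å. The transition state shows 1.67 Å for C3-C2 and 2.28 Å for C9-O7 at the transition state.

How far has each bond travelled towards its product? Here by bond order is meant the Wiberg bond order in the IAO basis, by charge the IAO charge, at B3LYP-D3(BJ)/def2-SVP. The bond order of C3-C2 at the transition state, 0.73, is larger than that of C9-O7, 0.23. C3-C2 has covered 25% of the way to its product bond order at the transition state, and C9-O7 has covered 74% of the way to its product bond order. As for the sequence, along the path C9-O7 changes before C3-C2, and the path runs in one stage. At O7, the calculation has a charge of -0.34 e on O7 at the reactant end of the path beside a charge of -0.51 e on O7 at the transition state.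

Where between reactant and products does this point lie? The two breaking bonds have made 50% of their change in bond order on average, and the saddle point is central.

What does the passage cost, and where does the step end? What follows is electronic energy at ωB97M-V/def2-TZVP on geometries from B3LYP-D3(BJ)/def2-SVP in the gas phase, with each barrier counted from the minimum at the reactant end of the path, wherever nothing else is named. The calculation yields a barrier of 35.1 kcal/mol in electronic energy above the minimum at the reactant end of the path at ωB97M-V/def2-TZVP//B3LYP-D3(BJ)/def2-SVP in the gas phase. The step closes with a 0.9 kcal/mol reaction energy in electronic energy between the minima at the two ends of the path at ωB97M-V/def2-TZVP//B3LYP-D3(BJ)/def2-SVP in the gas phase.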